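`C=[C:4]([C:7](O)=[O:6])[C:2](C)=O`

Bonds to settle here: C2-O6 forms and C2-C4 breaks, in `C=[C:4]([C:7](O)=[O:6])[C:2](C)=O>>C=[C:4]=[C:7](O)[O:6][C:2](C)=O`. The steps of one class all share one pattern of changing bonds between the same elements; in this step a carbon-oxygen bond forms, a carbon-carbon bond breaks, a carbon-carbon single bond becomes a double bond and a carbon-oxygen double bond becomes a single bond; the members are steps that start from one molecule, taken from two public data sets and computed anew. Membership goes by the changing bonds and by which of them share an atom, not by what else the molecule bears; the largest member has 10 non-hydrogen atoms.

Reactant, an open chain: C4 is an alkene carbon, with its double bond to a methylene end and its two single bonds to carbonyl carbons. C2 is the carbonyl carbon of an acetyl group, and it bears a methyl group and a carbonyl oxygen. C7 is the carbon of a carboxylic acid group, and it bears a hydroxyl group and the carbonyl oxygen O6. Note to self: C2 and O6 are linked through C4 and C7, a chain of four atoms, and these four are all the reacting atoms. At the saddle point they form a ring of four atoms. C7-C4 rises to a double bond and C7-O6 drops to a single bond. The product is an allene with an ester link: O6 now joins C7 to C2, C2 bears its methyl group, its carbonyl oxygen and O6, C7 bears its hydroxyl group and O6, and C4 has double bonds to the methylene carbon and to C7.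

Measured from the minimum at the reactant end of the path, the two barriers share one level, B3LYP-D3(BJ)/def2-SVP in the gas phase, which also gave geometries and harmonic frequencies; in this class one molecule passes through the saddle point. Zero-point energy is what a molecule's vibrations keep at absolute zero; a barrier takes in its change from starting point to saddle point. This step's barrier: 64.4 kcal/mol in electronic energy, 62.5 kcal/mol with zero-point energy; the correction is -1.9 kcal/mol. 244 of this class's steps give a median correction of -2.4 kcal/mol; their middle four fifths span -3.3 kcal/mol to -1.3 kcal/mol; the step told here lies inside that range. A margin of 1.1 kcal/mol around the electronic barrier less 2.4 kcal/mol took in at least four in five of these steps: keep it for a further step. 64.4 kcal/mol less 2.4 kcal/mol leaves 62.0 kcal/mol; computed: 62.5 kcal/mol; the gap, 0.5 kcal/mol, lies inside the margin.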